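Notes to self on this step, as drawn: `C/[N:9]=[N+:4](\C)[N-:1]C(=O)C(F)(F)F.C/[CH:7]=[CH:2]/CC#N>>C[N:9]1[N:4](C)[N:1](C(=O)C(F)(F)F)[C@H:2](CC#N)[C@H:7]1C`. As drawn, from left to right, this step is a 1,3-dipolar cycloaddition of an azimine to an alkene.

Bonds to make: N9-C7 and N1-C2, both new. Bonds to break outright: none in the drawing. N9-N4 drops to a single bond, and C7-C2 drops to a single bond as well.

Now the two molecules. The azimine is a chain of three nitrogens, N9, N4 and N1. N9 is one end of the chain: it carries a methyl group and is double-bonded to N4. N4 is the middle atom, with a formal positive charge and a methyl group of its own. N1 is the other end, with a formal negative charge and a trifluoroacetyl group, meaning a carbonyl carbon that bears a trifluoromethyl group.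

The partner is an open-chain nitrile, with its carbon-carbon double bond drawn trans. C7 and C2 are the alkene carbons, and each has one hydrogen. C7 also has a methyl group. C2 has a cyanomethyl group, a methylene linked to the cyano group.

New in the product is a five-membered ring made of N1, N4, N9, C7 and C2. The formal charges are gone: all three nitrogens are neutral, each with three single bonds. C7 now bears N9 and C2 bears N1, and these two ring carbons are drawn as stereocentres.

Measured from the separated molecules, the two barriers share one level, B3LYP-D3(BJ)/def2-SVP, which also gave geometries and harmonic frequencies; each gas counts as ideal, 1 atm, 298.15 K; in this class two molecules meet at the saddle point. To the electronic barrier are added the changes in zero-point energy and thermal enthalpy and the entropy term, which is minus the temperature times the change in entropy. This step has an electronic barrier of 5.3 kcal/mol; in free energy it stands at 21.5 kcal/mol: a correction of +16.2 kcal/mol. Two molecules become one unit at the saddle point, so free motion turns into vibration: the entropy term alone comes to +15.3 kcal/mol. 198 of this class's steps give a median correction of +15.4 kcal/mol; their middle four fifths span +14.1 kcal/mol to +16.4 kcal/mol; the step told here lies inside that range. With only the electronic barrier of a further step in hand: add 15.4 kcal/mol, keep 1.3 kcal/mol as margin; at least four of five counted steps lay inside. 5.3 kcal/mol plus 15.4 kcal/mol makes 20.7 kcal/mol; computed: 21.5 kcal/mol; the gap, 0.8 kcal/mol, lies inside the margin. The path computed for this step runs through the endo saddle point. This step's electronic barrier is better taken from ωB97M-V/def2-TZVP, which on the same geometries gives 14.7 kcal/mol.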